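In the diene `C/[CH:6]=[CH:7]/[CH:1]=[CH:2]/Cl` the reacting chain runs from C6 through C7 and C1 to C2. C6 bears a methyl group and C2 bears a chlorine atom. In the alkyne `[CH:8]#[C:3]C#N` the cyano group stands on C3, while C8 carries only hydrogen. Two bonds form, C6-C8 and C2-C3, and they close a ring. C6-C7 drops to a single bond, C1-C2 drops to a single bond, C7-C1 rises to a double bond, and the triple bond of the alkyne is drawn as a double bond in the product `C[C@@H]1C=C[C@H](Cl)C(C#N)=C1`. At the transition state the reacting atoms form a ring of six atoms.

The forecaster reasoned that the methyl group would enrich the diene and that the chlorine would take part of this back. The forecaster judged the cyano group to make the alkyne a reasonable partner. It reasoned that a linear alkyne should have to bend on the way up and that the diene should pay for turning into its reactive shape. From this pairing a barrier typical of a moderately activated cycloaddition was expected. The forecaster argued that trading pi bonds for sigma bonds should release much energy, but mistakenly held that an alkyne should release a smaller amount than an alkene, when as a rule an alkyne releases more.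

A convention comes before any value: unless something else is named, an energy here is an electronic energy at ωB97M-V/def2-TZVP on geometries from B3LYP-D3(BJ)/def2-SVP in the gas phase, and a barrier is counted from the separated molecules. For this saddle point the calculation finds a barrier in electronic energy above the separated molecules at ωB97M-V/def2-TZVP//B3LYP-D3(BJ)/def2-SVP in the gas phase that comes to 20.3 kcal/mol. The blind forecast of 22.0 kcal/mol for the barrier in electronic energy above the separated molecules at ωB97M-V/def2-TZVP//B3LYP-D3(BJ)/def2-SVP in the gas phase lies 1.7 kcal/mol over the calculated value and counts as a hit. On the product side stands a -64.7 kcal/mol reaction energy in electronic energy between the separate, relaxed molecules of the two sides at ωB97M-V/def2-TZVP//B3LYP-D3(BJ)/def2-SVP in the gas phase. As to that energy, the blind forecast of -42.0 kcal/mol for the reaction energy in electronic energy between the separate, relaxed molecules of the two sides at ωB97M-V/def2-TZVP//B3LYP-D3(BJ)/def2-SVP in the gas phase lies 22.7 kcal/mol over the calculated value.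

The same saddle point carries other values once the kind of energy is changed. Zero-point energy is the vibrational energy that a molecule keeps even in its lowest vibrational state. Including it yields a barrier in electronic energy with zero-point energy above the separated molecules at ωB97M-V/def2-TZVP//B3LYP-D3(BJ)/def2-SVP in the gas phase that comes to 21.3 kcal/mol. The thermal terms then lead to a barrier in enthalpy above the separated molecules at ωB97M-V/def2-TZVP//B3LYP-D3(BJ)/def2-SVP in the gas phase that comes to 20.5 kcal/mol. The next kind is a barrier in free energy (harmonic, 1 atm) above the separated molecules at ωB97M-V/def2-TZVP//B3LYP-D3(BJ)/def2-SVP in the gas phase that comes to 32.8 kcal/mol. With the low modes treated differently, the result is a barrier in free energy (low modes after Grimme, 1 atm) above the separated molecules at ωB97M-V/def2-TZVP//B3LYP-D3(BJ)/def2-SVP in the gas phase that comes to 33.0 kcal/mol. A change of standard state leaves a barrier in free energy (harmonic, 1 M) above the separated molecules at ωB97M-V/def2-TZVP//B3LYP-D3(BJ)/def2-SVP in the gas phase that comes to 30.9 kcal/mol, and both changes at once leave a barrier in free energy (low modes after Grimme, 1 M) above the separated molecules at ωB97M-V/def2-TZVP//B3LYP-D3(BJ)/def2-SVP in the gas phase that comes to 31.1 kcal/mol.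

The level of theory is the next variable: with the saddle point and the minima on both sides kept as optimised at B3LYP-D3(BJ)/def2-SVP, the barrier in electronic energy above the separated molecules in the gas phase comes to 13.1 kcal/mol at B3LYP-D3(BJ)/def2-SVP, 21.7 kcal/mol at B3LYP/6-31G(d), 13.6 kcal/mol at PBE0-D3(BJ)/def2-TZVP, 18.2 kcal/mol at ωB97X-D/def2-SVP and 20.3 kcal/mol at ωB97M-V/def2-TZVP. Among the shifts, set against B3LYP-D3(BJ)/def2-SVP, B3LYP/6-31G(d)//B3LYP-D3(BJ)/def2-SVP raises the barrier, counted from the separated molecules, by 8.6 kcal/mol, both in electronic energy in the gas phase. Likewise, set against B3LYP-D3(BJ)/def2-SVP, ωB97X-D/def2-SVP//B3LYP-D3(BJ)/def2-SVP raises the barrier, counted from the separated molecules, by 5.1 kcal/mol, both in electronic energy in the gas phase. For the third level, set against B3LYP-D3(BJ)/def2-SVP, PBE0-D3(BJ)/def2-TZVP//B3LYP-D3(BJ)/def2-SVP moves the barrier, counted from the separated molecules, by 0.5 kcal/mol, which counts as about the same, both in electronic energy in the gas phase.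

The medium remains. Going from the gas phase to a conductor-like polarizable continuum model of toluene at B3LYP-D3(BJ)/def2-SVP, in electronic energy, moves the barrier, counted from the separated molecules, by 0.5 kcal/mol, which counts as about the same. Going from the gas phase to the SMD (solvation model based on density) continuum model of toluene at B3LYP-D3(BJ)/def2-SVP, in electronic energy, moves the barrier, counted from the separated molecules, by 0.3 kcal/mol, which counts as about the same. For the other solvent, going from the gas phase to a conductor-like polarizable continuum model of acetonitrile at B3LYP-D3(BJ)/def2-SVP, in electronic energy, lowers the barrier, counted from the separated molecules, by 1.2 kcal/mol. Finally, going from the gas phase to the SMD (solvation model based on density) continuum model of acetonitrile at B3LYP-D3(BJ)/def2-SVP, in electronic energy, lowers the barrier, counted from the separated molecules, by 1.7 kcal/mol.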